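Student: What exactly changes in this step, `CCC(=O)[C:8]1=[C:2](Cl)[CH2:3][N:7]=[N:1][CH2:4]1>>CCC(=O)[C:8]([C:2](Cl)=[CH2:3])=[CH2:4].[N:7]#[N:1]`, and what can I read off the drawing?

Tutor: Begin at the reacting atoms. C3 and C4 are methylene carbons, C3 bonded to N7 and C4 bonded to N1; next to them stand C2, which bears the chlorine, and C8, which bears the propanoyl group.

As drawn, from left to right, this step is a retro-Diels-Alder loss of dinitrogen from a 3,6-dihydropyridazine to a diene.

The left side is one molecule, `CCC(=O)[C:8]1=[C:2](Cl)[CH2:3][N:7]=[N:1][CH2:4]1`: a six-membered ring with two adjacent nitrogen atoms joined by a double bond, and a carbon-carbon double bond on the opposite side of the ring. The right side holds two molecules. One is the diene `[CH2:3]=[C:2](Cl)[C:8](=[CH2:4])C(=O)CC`, an open chain of four carbons with C3 and C4 as its two ends. The other is `[N:7]#[N:1]`, dinitrogen, made of N1 and N7.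

Two bonds break: C3-N7 and C4-N1. The drawing shows no new bond between atoms that were unbonded on the left side. C3-C2 rises to a double bond, and C8-C4 rises to a double bond. C2-C8 drops to a single bond. N1-N7 rises to a triple bond.

In this class one molecule becomes two; for both reaction energies the reactant side's energy is taken off the product side's: a difference between the separate, relaxed molecules of the two sides; a single level serves throughout, B3LYP-D3(BJ)/def2-SVP in the gas phase, for geometries and harmonic frequencies too. The electronic reaction energy of this step, -27.3 kcal/mol, becomes -31.7 kcal/mol with zero-point energy: the correction amounts to -4.4 kcal/mol. The correction is a change in zero-point energy, the energy that every vibration keeps even at absolute zero: one molecule ends as two, so some vibrations have turned into free motion, and the product side holds less zero-point energy. Over all 8,144 computed steps in which one molecule becomes two, whatever their class, none larger than 24 non-hydrogen atoms, around a median of -3.8 kcal/mol, four in five of the corrections lie from -5.0 kcal/mol to -2.4 kcal/mol; a step of an unknown class can go by this: take 3.8 kcal/mol off its electronic reaction energy, give or take 1.4 kcal/mol. The 345 steps counted for this class have their median correction at -4.0 kcal/mol, and four in five of the corrections lie between -4.3 kcal/mol and -3.7 kcal/mol; this step's own correction lies under that range. To estimate the reaction energy with zero-point energy of a further step of this class, take 4.0 kcal/mol off its electronic reaction energy and allow 0.3 kcal/mol (how far that range reaches from its median); the two margins come from how far the corrections scatter; the error of the level itself is in neither. For this step the coarser estimate is -31.1 kcal/mol, the computed value -31.7 kcal/mol: 0.6 kcal/mol away, inside the coarser rule's margin of 1.4 kcal/mol. The class's rule yields -27.3 kcal/mol less 4.0 kcal/mol, that is -31.3 kcal/mol, and leaves 0.4 kcal/mol to the computed -31.7 kcal/mol: outside the class's margin of 0.3 kcal/mol; of the two the class's rule lands nearer. With the geometries unchanged, a better level, ωB97M-V/def2-TZVP, gives this step an electronic reaction energy of -34.5 kcal/mol.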